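The bonds at stake in `N#Cc1cccc([C@@H:8]2[CH:3]=[CH:7][O:2]2)c1>>N#Cc1cccc(/[CH:8]=[CH:3]/[CH:7]=[O:2])c1` are O2-C8, O2-C7, C3-C8 and C7-C3. Of these, O2-C8 breaks. No bond forms between atoms that were apart in the reactant, and the other three bonds keep their atom pairs and change in order. O2-C7 rises to a double bond. C3-C8 rises to a double bond. C7-C3 drops to a single bond.

The reactant as drawn holds a four-membered ring with one oxygen atom and one carbon-carbon double bond. Going round that ring, O2 is joined to C7 and to C8, C7 carries the double bond to C3, and C3 is joined by a single bond to C8. C8 is the saturated ring carbon: it carries a hydrogen and the aryl ring, and it is drawn as a stereocentre. The aryl ring carries a cyano group meta to the carbon that bears C8. None of the bonds of the aryl ring or of the cyano group stands among those that change.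

The product as drawn is an open chain and an unsaturated aldehyde. The aryl ring stays on C8, C8 is double-bonded to C3, C3 is single-bonded to C7, and C7 is double-bonded to O2. In this structure C8 is an alkene carbon and no stereocentre remains, and the aryl ring and C7 are drawn trans across C3-C8.

How high, then, is the saddle point that separates the ring from the chain, and how far does that barrier differ from one setting to the next?

Each number in a solvent rests on single points at the gas-phase geometries, in electronic energy at B3LYP-D3(BJ)/def2-SVP, and is set against the gas phase; the barrier is counted from the minimum at the reactant end of the path; up to 0.5 kcal/mol counts as about the same.

The step is a single one, with one saddle point between the ring at one end and the open chain at the other.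

In the calculation the opening of the ring meets a barrier of 17.9 kcal/mol in the gas phase.

In acetonitrile the conductor-like model lowers the barrier by 1.4 kcal/mol and SMD lowers it by 1.1 kcal/mol.

In toluene the conductor-like model lowers the barrier by 0.7 kcal/mol and SMD lowers it by 0.6 kcal/mol.

In the conductor-like model the barrier comes out 0.7 kcal/mol lower in acetonitrile than in toluene.

By charge is meant the IAO charge.

The labelled atoms are the ring oxygen O2 and the ring carbons C7, C3 and C8 of the reactant as drawn, and the bonds that change at them are O2-C8, O2-C7, C3-C8 and C7-C3.

At the transition state the labelled atoms bear 0.15 e more charge, signs aside, than at the reactant end of the path.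

Of every 100 steps computed alike whose labelled atoms bear over 0.10 e more charge, signs aside, at the transition state, acetonitrile in the conductor-like model lowers the barrier in 64, leaves it about the same in 21 and raises it in 15: this step is one of the 64 with the lower barrier; in SMD acetonitrile lowers this step's barrier.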